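Let us begin with what the forecaster has on the board: the drawn structures and the bonds that change. It has no barrier, no length, no bond order and no other number from the calculation. Everything it says has to come from the drawing, so we put that drawing up: `N#C[C:6]1=[C:9](C#N)[C@@H:3]2[CH2:8][CH2:11][C@H:7]1[CH:10]=[C:5]2C1CC1>>N#C[c:6]1[c:9](C#N)[cH:3][c:5](C2CC2)[cH:10][cH:7]1.[CH2:8]=[CH2:11]`.

Reading the left side, C3 and C7 are the bridgeheads, and each carries one hydrogen. Three bridges run between them. One is C8 and C11, two methylene carbons, with C3 bonded to C8 and C7 bonded to C11. One is C9 and C6, joined by a double bond, and each of these two carbons bears a cyano group. The third is C5 and C10, also joined by a double bond, and C5 bears the cyclopropyl group. So C5 is a neighbour of C3, and C10 is a neighbour of C7. The ring that stays behind holds six carbons. On the right side, C3-C8 breaks and C7-C11 breaks, the bridge leaves as `[CH2:8]=[CH2:11]`, and the ring ends as `N#Cc1ccc(C2CC2)cc1C#N`. C11-C8 rises to a double bond.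

As drawn, from left to right, this step is a retro-Diels-Alder loss of an alkene from a bicyclooctadiene to an arene.

Now we follow the forecaster from those structures. The forecaster judged the gain of the arene ring to be a large driving force, and it reasoned that the step should be strongly exothermic. From there it concluded that the transition state should resemble the reactant, which would make it early. The two breaking bonds should be stretched at that point but still short of broken. The forecaster argued that a cyclopropyl group should ease developing radical or electron-deficient character on a neighbouring carbon. It inferred that C3-C8 would be the longer of the two at the transition state. The forecaster reasoned that two sigma bonds would weaken at once before the arene ring could pay anything back, and it judged that this would give the barrier its height.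

We go to the calculation now, and the convention comes first. Energies are given in enthalpy at ωB97M-V/def2-TZVP//B3LYP-D3(BJ)/def2-SVP in the gas phase, unless something else is named, and a barrier is counted from the minimum at the reactant end of the path.

How high is the climb in this step? On the geometries optimised at B3LYP-D3(BJ)/def2-SVP, the saddle point's and those of the minima on both sides, the barrier in enthalpy above the minimum at the reactant end of the path in the gas phase comes to 28.4 kcal/mol at B3LYP-D3(BJ)/def2-SVP, 28.1 kcal/mol at B3LYP-D3(BJ)/6-31G(d), 31.2 kcal/mol at M06-2X/def2-TZVP, 35.2 kcal/mol at ωB97X-D/6-311+G(d,p) and 34.4 kcal/mol at ωB97M-V/def2-TZVP. The blind forecast of 33.0 kcal/mol for the barrier in enthalpy above the minimum at the reactant end of the path at ωB97M-V/def2-TZVP//B3LYP-D3(BJ)/def2-SVP in the gas phase lies 1.4 kcal/mol under the calculated value and counts as a hit.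

For the step from end to end the calculation gives a reaction energy of 0.5 kcal/mol in enthalpy between the minima at the two ends of the path at ωB97M-V/def2-TZVP//B3LYP-D3(BJ)/def2-SVP in the gas phase. At this level and between these minima, the step is about thermoneutral, not strongly exothermic as the forecaster expected.

We can also surround the molecule with a continuum and ask what the climb does. Going from the gas phase to a conductor-like polarizable continuum model of acetonitrile at B3LYP-D3(BJ)/def2-SVP, in electronic energy, lowers the barrier, counted from the reactant at its lowest located minimum, by 1.2 kcal/mol. A second model of that medium comes next: going from the gas phase to the SMD (solvation model based on density) continuum model of acetonitrile at B3LYP-D3(BJ)/def2-SVP, in electronic energy, moves the barrier, counted from the reactant at its lowest located minimum, by 0.4 kcal/mol, which counts as about the same.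

Back to the molecule itself, and to the two breaking bonds, one at a time. We start at the bridgehead beside the carbon with the cyclopropyl group, where the optimised structures have C3-C8 at 1.57 Å at the reactant end of the path and then C3-C8 at 2.10 Å at the transition state. The forecast of 2.30 Å for C3-C8 is 0.20 Å longer than the calculated value.

The same question goes to the other bridgehead, where the optimised structures have C7-C11 at 1.57 Å at the reactant end of the path and then C7-C11 at 2.13 Å at the transition state. The forecast of 2.21 Å for C7-C11 is 0.08 Å longer than the calculated value and counts as a hit.

Lengths alone leave us short of a description of the electrons, so we write up the bond orders next. The bond orders are of Wiberg's kind, in the IAO basis and the charges are IAO charges, at B3LYP-D3(BJ)/def2-SVP. The bond order of C3-C8 at the transition state, 0.47, and that of C7-C11, 0.45, are about the same. The departing bridge shows a bond order of 1.44 for C11-C8 at the transition state. Around the bridgeheads the ring bonds show a bond order of 1.18 for C3-C9, a bond order of 1.18 for C3-C5 and a bond order of 1.18 for C6-C7. The fourth of these ring bonds shows a bond order of 1.22 for C7-C10. The two drawn double bonds of the ring show a bond order of 1.46 for C9-C6 and a bond order of 1.61 for C10-C5.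

What remains on the board is the course of the path and the place of the saddle point on it. The path has a single stage, and along the path C7-C11 and C3-C8 change together. C7-C11 and C3-C8 are about equally far along at the transition state. C3-C8 stands at 51% of its change in bond order at the transition state, and C7-C11 stands at 53% of its change in bond order. Taking the pair, the two breaking bonds have made 52% of their change in bond order on average. The blind forecast that the transition state would be early does not hold: this is a central transition state.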